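The forecaster could see the drawn structures and the bonds that change, and it could see no number of the calculation. The drawn reaction is `C([NH2+:1][C@:7](OCC(F)(F)F)(c1ccc(s1)C(c1c(C)cc2c(c1)C(C)(CCC2(C)C)C)=O)[O-:6])CC.c1ccc[nH:3][c:2]1=[O:9]>>C1(CCC(c2c1cc(c(C(c1ccc(s1)[C@@:7](OCC(F)(F)F)([NH:1]CCC)[OH:6])=O)c2)C)(C)C)(C)C.c1[n:3][c:2](ccc1)[OH:9]`.

What do the structures themselves show? In the substrate, C7 carries O6, N1, a trifluoroethoxy group and a thiophene ring. O6 bears a negative formal charge. N1 bears a positive formal charge, a propyl group, H1 and one further hydrogen. In the pyridone, H3 sits on N3 and O9 sits on C2. O6-H3 and H1-O9 form, while N1-H1 and N3-H3 break. The change drawn is a proton relay by way of 2-pyridone which converts a zwitterionic tetrahedral adduct into the neutral one.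

How high should the barrier be? The forecaster reasoned that the charged substrate would be very poorly stabilized in the gas phase. It reasoned that neutralizing the two charges should release considerable energy, and that the barrier should be small. The forecaster judged that the two sites of the pyridone would sit in the right arrangement for a cyclic relay. Some cost should remain from compressing the contacts with the pyridone.

How long should the two forming bonds be at the saddle point? The forecaster reasoned that the oxyanion would drive the step. O6-H3 should therefore be stretched only moderately beyond a normal hydroxyl bond. The forecaster thought that O9 would become strongly basic only after the pyridone had lost H3. H1 should therefore remain closer to N1, with a short contact to O9.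

How high is the barrier in the calculation? The neural network potential OrbMol v2 produced both energies and geometries. Throughout, the zero is the reactant-side minimum, with gas-phase electronic energy; at the start of the path the molecules lie together as a single complex. The step has a barrier of 6.1 kcal/mol. The blind forecast of 2.5 kcal/mol for the barrier turned out 3.6 kcal/mol too low. A single conformer and arrangement of the partners was followed, and a lower one may exist.

And the energy of the products against the reactants? The computation yields a -1.8 kcal/mol reaction energy from one end of the path to the other, with the products together as one complex. At this level and from this zero, the step releases less energy than the forecaster expected.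

What lengths do N1-H1 and N3-H3 have? N1 and N3 show an N1-H1 separation of 1.05 Å at the reactant end of the path and N3-H3 measuring 1.04 Å in the path's first minimum. N1-H1 at the saddle, 1.15 Å, is shorter than N3-H3, 1.35 Å.

What do the bond orders say about the two hydrogens in transit? The bond orders are Wiberg values, from GFN2-xTB. Around H3 stand a bond order of 0.50 for O6-H3 at the transition state and a bond order of 0.36 for N3-H3. Around H1 stand a bond order of 0.60 for N1-H1 and a bond order of 0.28 for H1-O9. The two carbon-oxygen bonds show a bond order of 1.11 for C7-O6 and a bond order of 1.35 for O9-C2.

Which lengths do the two forming bonds reach? In the optimised structures there are O6-H3 measuring 0.99 Å at the product end of the path and H1-O9 measuring 1.00 Å in the path's last minimum. On the substrate side lies O6-H3 measuring 1.15 Å in the transition structure. The guess of 1.20 Å for O6-H3 proved 0.05 Å too long. The pyridone side has H1-O9 measuring 1.37 Å at the saddle. The guess of 1.45 Å for H1-O9 was 0.08 Å too long. The potential stands in for ωB97M-V/def2-TZVPD. The energy of the saddle point was lowered by three tenths of a kcal/mol, to agree with DFT on related steps. The electronic energies hold no zero-point energy, and a hydrogen moves in this step.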